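For `C=C/[CH:5]=[N+:4](/C)[O-:3].COC[N:2]=[CH2:9]>>C=C[C@H:5]1[N:4](C)[O:3][CH2:9][N:2]1COC`, which bonds change, how high is the barrier of the step, and what is to be allowed for on a next step of the same class?

The nitrone `C=C/[CH:5]=[N+:4](/C)[O-:3]` carries a vinyl group on C5, which also bears one hydrogen, and a methyl group on N4; N4 has a formal positive charge and O3 a formal negative charge. The imine `COC[N:2]=[CH2:9]` carries a methoxymethyl group on N2, and C9 is a bare methylene end with two hydrogens. As drawn, from left to right, this step is a 1,3-dipolar cycloaddition of a nitrone to an imine.

The nitrone brings the three atoms C5, N4 and O3, with C5-N4 drawn as a double bond and N4-O3 drawn as a single bond. The imine brings the two atoms N2 and C9, joined by a double bond. Two bonds form between the molecules: C5-N2 joins the vinyl-bearing carbon of the nitrone to the substituted nitrogen of the imine, and O3-C9 joins the oxygen of the nitrone to the methylene end. C5-N4 drops to a single bond, and N2-C9 drops to a single bond. N4-O3 is drawn single on both sides. The transition state of this step is endo, and at it the reacting atoms form a ring of five atoms.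

The product `C=C[C@@H:5]1[N:2](COC)[CH2:9][O:3][N:4]1C` holds a new saturated five-membered ring, running C5, N4, O3, C9, N2 and back to C5, and the formal charges on N4 and O3 are gone. In it C5 is a stereocentre bearing the vinyl group and one hydrogen, N4 bears the methyl group, N2 bears the methoxymethyl group, and C9 bears two hydrogens.

Geometries from B3LYP-D3(BJ)/def2-SVP; on them electronic energies in the gas phase, barriers from the separated molecules. This step's barrier reads 11.9 kcal/mol at B3LYP-D3(BJ)/def2-SVP and 17.9 kcal/mol at B3LYP-D3(BJ)/def2-TZVP, a move by +6.0 kcal/mol. Its class, 47 steps computed alike, has a median of +5.0 kcal/mol for that change, with eight of ten from +4.0 kcal/mol to +6.0 kcal/mol: this step lies at the upper edge of that span. In eight of ten or more of these steps the class's median, added to the barrier at B3LYP-D3(BJ)/def2-SVP, gave the barrier at B3LYP-D3(BJ)/def2-TZVP to within 1.0 kcal/mol: on a next step of the class computed alike allow for that much. This step's own sum, 16.9 kcal/mol, misses its barrier at B3LYP-D3(BJ)/def2-TZVP by 1.0 kcal/mol: within the allowance; taken as it is, the barrier at B3LYP-D3(BJ)/def2-SVP misses that at B3LYP-D3(BJ)/def2-TZVP by 6.0 kcal/mol; this step is itself among the 47 steps counted.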